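`C=CC[N:3]=[N+:2]=[N-:8].C/[CH:6]=[CH:7]\CO`

The bonds in this reaction change within a ring of five atoms: N3, N2 and N8 of the azide, and C6 and C7 of the alkene. The azide `C=CC[N:3]=[N+:2]=[N-:8]` holds a chain of three nitrogens, with N3 joined to the allyl group, N2 in the middle bearing the formal positive charge and N8 at the open end bearing the formal negative charge. The alkene `C/[CH:6]=[CH:7]\CO` holds a carbon-carbon double bond between C6 and C7. C6 carries a methyl group and C7 carries a hydroxymethyl group, and the drawing places these two groups on the same side of the double bond. The two ends of the azide differ and the two ends of the alkene differ, so two orientations are open.

Path 1 pairs N3 with C6 and N8 with C7, as drawn in `C=CC[N:3]=[N+:2]=[N-:8].C/[CH:6]=[CH:7]\CO>>C=CC[N:3]1[N:2]=[N:8][C@@H:7](CO)[C@H:6]1C`. Here N3-C6 forms and N8-C7 forms. Path 2 swaps the pairing, as drawn in `C=CC[N:3]=[N+:2]=[N-:8].C/[CH:6]=[CH:7]\CO>>C=CC[N:3]1[N:2]=[N:8][C@@H:6](C)[C@H:7]1CO`. Here N3-C7 forms and N8-C6 forms. The two paths thus make two nitrogen-carbon bonds each, and they differ in which nitrogen meets which carbon. On both paths the double bond between C6 and C7 drops to a single bond, N3-N2 drops to a single bond, and the product is drawn with a double bond between N2 and N8. The allyl double bond is drawn alike on both sides. Read around the product ring of path 1, the atoms run N3, N2, N8, C7, C6. Read around the product ring of path 2, they run N3, N2, N8, C6, C7. In the product of path 1 the methyl group stands on the carbon bonded to N3, and in the product of path 2 the hydroxymethyl group stands there.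

The fork raises several questions. How high is the barrier to each orientation? Can the two barriers be told apart? How far have the new bonds come at each transition state, and how is charge spread over the ring atoms? What reaction energy goes with each product?

Unless something else is named, barriers are counted from the separated molecules and given in electronic energy, in the gas phase, at ωB97M-V/def2-TZVP//B3LYP-D3(BJ)/def2-SVP. For the two orientations, the barrier in electronic energy above the separated molecules at ωB97M-V/def2-TZVP//B3LYP-D3(BJ)/def2-SVP in the gas phase on path 2, 18.0 kcal/mol, and that on path 1, 17.3 kcal/mol, are about the same. Set side by side, the barrier in electronic energy above the separated molecules at ωB97M-V/def2-TZVP//B3LYP-D3(BJ)/def2-SVP in the gas phase of path 1 and that of path 2 lie 0.7 kcal/mol apart, which counts as about the same. Between the two orientations, path 1 and path 2 lie too close to name a winner.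

The structures of the two saddle points come next. The bond orders are of Wiberg's kind, in the IAO basis and the charges are IAO charges, at B3LYP-D3(BJ)/def2-SVP. For the progress of the two ring closures, the two paths are about the same in the mean share of their change in bond order that the two forming bonds have made, the charge on N3 and the synchronicity, all at the transition state. As for position along the reaction path, the transition state is early in both paths.

What differs between the two structures is the charge on the atoms that meet. Path 1 pairs N8 with C7, and the calculation places on N8, on that carbon and on the remaining carbon a charge of -0.21 e on N8 at the transition state of path 1, a charge of -0.16 e on C7 and a charge of -0.08 e on C6. Path 2 pairs N8 with C6, and the corresponding three atoms carry a charge of -0.19 e on N8 at the transition state of path 2, a charge of -0.13 e on C6 and a charge of -0.12 e on C7.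

The two products differ in where the methyl and hydroxymethyl groups stand on the ring, and each has its own reaction energy. For the two products, the reaction energy in electronic energy between the separate, relaxed molecules of the two sides at ωB97M-V/def2-TZVP//B3LYP-D3(BJ)/def2-SVP in the gas phase on path 1, -36.3 kcal/mol, is lower than that on path 2, -33.5 kcal/mol.

The two barriers can also be set beside each other once again: the barrier in electronic energy above the separated molecules at B3LYP-D3(BJ)/def2-SVP in the gas phase on path 2, 11.5 kcal/mol, is higher than that on path 1, 10.4 kcal/mol.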